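The bonds to be made and broken can be read by their atom labels from this reaction: `[CH3:4][OH:1].COC[C:7](c1ccccn1)=[O:2]>>[CH2:4]=[O:1].COC[C@H:7](c1ccccn1)[OH:2]`. The step drawn here, read from left to right, is an uncatalysed transfer of two hydrogens from an alcohol to a carbonyl group. H4-C7 and H1-O2 form, while H4-C4 and O1-H1 break. The alcohol is methanol, `[CH3:4][OH:1]`: C4 carries three hydrogens, H4 among them, and O1 carries H1. The carbonyl partner is a ketone, `COC[C:7](=[O:2])c1ccccn1`. Its C7 is double-bonded to O2 and carries two carbon groups: a pyridine ring, joined through the ring carbon next to the ring nitrogen, and a methylene that bears a methoxy group. H4 passes from C4 to C7, and H1 passes from O1 to O2. C4-O1 rises to a double bond, and formaldehyde, `C=O`, is the result. C7-O2 drops to a single bond, and O2 becomes the hydroxyl oxygen of the alcohol `COC[C@@H:7]([OH:2])c1ccccn1`. In that product C7 carries four different groups, and the drawing gives this centre one definite configuration. Every structure stays as optimised in the gas phase; a solvent model changes the energy alone; the zero of every barrier is the separated molecules; all barriers rest on electronic energies from B3LYP-D3(BJ)/def2-SVP. In the gas phase this step's barrier is 23.2 kcal/mol; in a conductor-like polarizable continuum model of acetonitrile it is 26.9 kcal/mol: the change of medium shifts the barrier by +3.7 kcal/mol. With 249 steps of this class counted, the median of the shifts is +2.4 kcal/mol, and +1.7 kcal/mol to +3.0 kcal/mol is the span of eight in ten; this step belongs to those counted and lies above that span. As for a further step of this class, add 2.4 kcal/mol to the value in the gas phase, and the result estimates that step's barrier in the conductor-like model of acetonitrile, plus or minus 0.7 kcal/mol (so far does the span reach from its median); the margin speaks of the shift alone and leaves open whether the continuum model is right. For the step at hand, 23.2 kcal/mol plus 2.4 kcal/mol gives 25.6 kcal/mol; the barrier computed in the conductor-like model of acetonitrile is 26.9 kcal/mol, and that leaves 1.3 kcal/mol, outside the margin; with nothing added the gap would be 3.7 kcal/mol. On the same geometries the more reliable ωB97M-V/def2-TZVP gives this step a gas-phase barrier of 32.1 kcal/mol.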